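`CCC(=O)/[CH:4]=[CH:8]/[CH2:5][CH2:7]/[CH:9]=[CH:2]/C`

A carbonyl group sits directly on C4 and a methyl group directly on C2, the two end atoms of the six-carbon stretch that reacts in `CCC(=O)/[CH:4]=[CH:8]/[CH2:5][CH2:7]/[CH:9]=[CH:2]/C>>CCC(=O)[C@@H:4]([C@H:2](C)[CH:9]=[CH2:7])[CH:8]=[CH2:5]`. As drawn, from left to right, this step is a Cope rearrangement. The reactant is an open chain. Read from its ketone end, it carries an ethyl group on the carbonyl carbon, then the double bond C8-C4, then the two methylene carbons C5 and C7, then the double bond C2-C9, and the chain ends with the methyl group on C2. Both carbon-carbon double bonds are drawn trans. The carbonyl carbon is bonded directly to C4, so the carbon-oxygen double bond and C8-C4 are conjugated and this end of the reactant is an enone. C8 and C9 each bear one hydrogen and no other group. C5 and C7 each bear two hydrogens.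

One new carbon-carbon bond appears in the step and one is lost. C2-C4 forms, joining the two ends of the six-carbon stretch, and C7-C5 breaks, parting the two methylene carbons. C9-C7 rises to a double bond and C5-C8 rises to a double bond, while C2-C9 drops to a single bond and C8-C4 drops to a single bond. The carbonyl group and the ethyl group stand beside these changes, and none of their own bonds is among them.

The product is an open-chain isomer of the reactant. C4 now bears a hydrogen, the carbonyl group, C2 and the vinyl group made of C8 and C5. C2 bears a hydrogen, the methyl group, C4 and the vinyl group made of C9 and C7. Each of these two atoms carries four different groups, and each is drawn as a stereocentre with a defined configuration. Both carbon-carbon double bonds of the product end in a methylene carbon, C5 in the one and C7 in the other. At the saddle point the reacting atoms C4, C8, C5, C7, C9 and C2 form a ring of six atoms, and its shape is chair, with the carbonyl group s-cis to the reacting double bond C8-C4.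

At B3LYP-D3(BJ)/def2-SVP in the gas phase: electronic energies, counted from the minimum at the reactant end of the path; a bond's progress is the share made of its change in Wiberg bond order between the path's two ends. 32.6 kcal/mol up to the saddle point, +6.9 kcal/mol from end to end of the path. The saddle point in numbers: C2-C4 2.16 Å (bond order 0.41) and C7-C5 2.24 Å (bond order 0.36). At the saddle point the two forming and breaking bonds have come 54% of their way on the mean; its class, 509 steps computed alike, has a median of 49%, with eight of ten from 47% to 53%: this step lies at the upper edge of that span, within a point of its end. Of these steps the half with a reaction energy of -2.0 kcal/mol or under has its saddle points at a median of 48%, the other half at 50%: in this class the bonds have come less far at the saddle points of the steps with the lower reaction energies; this step is of the half with the higher reaction energies. Its class beside two others computed alike, in the order of their median reaction energies; each gives that median and the median of how far the bonds have come at the saddle points: a 1,3-dipolar cycloaddition of a sulfine (a thiocarbonyl oxide) to an alkyne, 405 steps: -57.5 kcal/mol, 30%; a hetero-Diels-Alder reaction of a heterodiene with an alkene, 165 steps: -29.0 kcal/mol, 35%; this step's class, 509 steps: -2.0 kcal/mol, 49%. A next step of this step's class has 4 points to allow for around the class's median: eight of ten or more of its steps keep within that; less far the lower that next step's reaction energy. At the more reliable ωB97M-V/def2-TZVP the median reaction energy for the 1,3-dipolar cycloaddition of a sulfine to an alkyne would be about -50 kcal/mol in place of -57.5 kcal/mol.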